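The trifluoromethyl member is drawn as `CO[C:7]1=[C:6](C(F)(F)F)[CH2:8][S:5](=O)(=O)[CH2:2]1>>CO[C:7]([C:6](C(F)(F)F)=[CH2:8])=[CH2:2].O=[S:5]=O`, and the fluoro member as `CO[C:7]1=[C:6](F)[CH2:8][S:5](=O)(=O)[CH2:2]1>>CO[C:7]([C:6](F)=[CH2:8])=[CH2:2].O=[S:5]=O`. The pair shown is made of two reactions of a single class: from left to right as drawn, a cheletropic loss of sulfur dioxide from a 3-sulfolene to a diene each time. The single change between the two reactions is the group on C6: the trifluoromethyl member carries a trifluoromethyl group there, and the fluoro member a fluorine atom. Each left-hand side is one molecule, a five-membered ring that contains a sulfonyl group. In that ring S5 is bonded to C2, C2 to C7, C7 to C6, C6 to C8 and C8 to S5; C7 bears a methoxy group, and a double bond joins C7 and C6. Each right-hand side holds two molecules: sulfur dioxide, built on S5 and its two oxygen atoms, and an open-chain diene with C2 and C8 as its methylene ends. The bonds C8-S5 and C2-S5 break. C8-C6 rises to a double bond, C7-C2 rises to a double bond, and C6-C7 drops to a single bond. The changed group stands on C6 on both sides, and C6 is itself an atom whose bonds change, as an end of C8-C6 and of C6-C7. C6 is bonded to C8, an end of the broken C8-S5, and to C7, which is next to C2, an end of the broken C2-S5.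

Two reaction energies within 1.0 kcal/mol of each other are too close to call; otherwise the more negative one is named as the lower; the four numbers rest on the structures optimised at B3LYP-D3(BJ)/def2-SVP; what is compared throughout is the electronic reaction energy in the gas phase; either member's reaction energy is a difference between the separate, relaxed molecules of the two sides: right-hand side less left-hand side. The reaction energies at B3LYP-D3(BJ)/def2-SVP are 3.0 kcal/mol (the trifluoromethyl member) and -0.6 kcal/mol (the fluoro member): the fluoro member is lower in reaction energy by 3.6 kcal/mol. Taken at ωB97M-V/def2-TZVP, the reaction energy is 12.8 kcal/mol in the trifluoromethyl member's case and 9.5 kcal/mol in the fluoro member's; the fluoro member's reaction energy is the lower of the two, by 3.3 kcal/mol. On paper, the fluoro member's reaction forwards and the trifluoromethyl member's backwards add up to an exchange, whose energy is the fluoro member's reaction energy less the trifluoromethyl member's. Between B3LYP-D3(BJ)/def2-SVP and ωB97M-V/def2-TZVP the shifts in reaction energy are +9.8 kcal/mol for the trifluoromethyl member, +10.1 kcal/mol for the fluoro member; that takes the difference from -3.6 kcal/mol to -3.3 kcal/mol: a change of 0.3 kcal/mol. For 397 pairs from 293 reactions of the class, one reaction energy shifts by 9.1 kcal/mol and a pair's difference by 0.7 kcal/mol (median sizes); in eight pairs out of ten the difference changes by 1.5 kcal/mol at most; for the 300 pairs that can be ranked at B3LYP-D3(BJ)/def2-SVP, the ranking at ωB97M-V/def2-TZVP is the same in 269, reversed in none and too close to call in 31; that count includes this pair. For a pair of the class that was not counted, the difference at B3LYP-D3(BJ)/def2-SVP is kept as the estimate at ωB97M-V/def2-TZVP, with 1.5 kcal/mol either way covering eight cases out of ten; the lower member stays the lower in 269 of 300 pairs that can be ranked; for a single reaction energy the median shift is 9.1 kcal/mol, two times the difference's 0.7 kcal/mol or more; agreement between the two settings is counted; the accuracy of either level is a separate matter. Held against that rule, this pair's difference changes by 0.3 kcal/mol, within the rule's 1.5 kcal/mol; the fluoro member stays the lower member, at B3LYP-D3(BJ)/def2-SVP and at ωB97M-V/def2-TZVP.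

How often such an estimate holds was counted on some computed cases of the class; for further cases it may hold less often.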